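`C1CN(C(=O)C(C)(C)C)CCC1c1nc2n([c:8]([O:2][CH2:1][CH:6]=[CH2:7])[cH:3]1)nc(c2-c1ccc(cc1)F)C`

How high is the barrier of this step, and how long are C7-C3 and C1-O2 at its transition state: `C1CN(C(=O)C(C)(C)C)CCC1c1nc2n([c:8]([O:2][CH2:1][CH:6]=[CH2:7])[cH:3]1)nc(c2-c1ccc(cc1)F)C>>C1(CCN(C(C(C)(C)C)=O)CC1)C1=Nc2n([C:8](=[O:2])[C@H:3]1[CH2:7][CH:6]=[CH2:1])nc(c2-c1ccc(cc1)F)C`?

The first thought on seeing these structures was that the allyl group on O2 should shift to the neighbouring ring carbon C3. Read left to right, the step is the Claisen rearrangement of an allyl aryl ether.

Read the two sides carefully. In the reactant, O2 joins C8 to the allyl carbon C1, and C6 and C7 make up the double bond at the other tip of the allyl group. In the product, C3 carries the allyl group through C7, and O2 sits on C8 as a carbonyl oxygen. So C7-C3 forms and C1-O2 breaks, C7-C6 turns into a single bond, and C6-C1 rises to a double bond.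

How could one put a height on that from the structures alone? The forecaster reasoned that the step should pay mainly for the aromatic character lost in the ring holding C3 and C8. A ring fused to a pyrazole should be less aromatic than benzene, and the new carbonyl should gain from the bridgehead nitrogen. Both points should ease the climb. Against them, the piperidinyl substituent next to C3 should hinder C7 a little, and the electron-poor ring should make C3 a weaker nucleophile. From this balance the forecaster inferred a single figure for the barrier.

Then the geometry. The forecaster pictured a somewhat dissociative transition state. It reasoned that the electron-poor ring should make O2 a fairly good leaving partner. Cleavage of C1-O2 should therefore be the more advanced of the two changes. C7-C3 should form late at a dearomatizing centre. The forecaster guessed one length for each bond.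

Now let us turn to the calculation. Geometries and energies were computed with the neural network potential OrbMol v2. Keep in mind the setting: gas-phase electronic energy, with barriers counted from the reactant-side minimum.

Now for the height: the calculation arrives at a barrier of 29.2 kcal/mol. The blind guess of 30.0 kcal/mol for the barrier lies 0.8 kcal/mol over the calculated value. The step as a whole comes with a reaction energy of -7.9 kcal/mol, between the path's two minima. The path was traced from a single initial conformer.

Next, the bond that breaks. The reactant has C1-O2 at 1.46 Å at the path's start, and the saddle point has C1-O2 at 2.00 Å in the transition state. The guess of 2.15 Å for C1-O2 is 0.15 Å longer than the calculated value.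

One convention helps with the other bonds. GFN2-xTB yielded the bond orders, of Wiberg's kind. Around O2 and C1 the saddle point has a C1-O2 bond order of 0.35 in the transition structure, an O2-C8 bond order of 1.44 and a C6-C1 bond order of 1.42. Around C3 and C7 it has a C7-C3 bond order of 0.29, a C8-C3 bond order of 1.26 and a C7-C6 bond order of 1.53.

That leaves the length of the new bond. The product has C7-C3 at 1.56 Å in the path's last minimum, and the saddle point shows C7-C3 measuring 2.26 Å at the saddle point. The forecast of 2.30 Å for C7-C3 is 0.04 Å longer than the calculated value. The potential was trained to match ωB97M-V with def2-TZVPD. The energy of the saddle point was lowered by three tenths of a kcal/mol, a shift fitted to DFT on steps of this kind.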